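`[CH:8]#[N+:6][NH-:2].Fc1c(F)c(F)c([C:5]#[CH:9])c(F)c1F>>Fc1c(F)c(F)c(-[c:5]2[nH:2][n:6][cH:8][cH:9]2)c(F)c1F`

`[CH:8]#[N+:6][NH-:2].COC(=O)c1ccc([C:5]#[CH:9])cc1>>COC(=O)c1ccc(-[c:5]2[nH:2][n:6][cH:8][cH:9]2)cc1`

Each of the two reactions drawn here, read from left to right, is a 1,3-dipolar cycloaddition of a nitrile imine to an alkyne.

The single change between the two structures is the aryl group on C5 of the alkyne; the nitrile imine partner is identical. In the pentafluorophenyl member, that group is a benzene ring with a fluorine on each of its five free carbons. In the 4-(methoxycarbonyl)phenyl member, it is a benzene ring with a methyl ester on the carbon opposite the alkyne and a hydrogen on each of the other four free carbons. In both members the group is attached directly to C5, an atom that gains a bond in the reaction.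

The nitrile imine is the parent compound. C8 bears one hydrogen and is triply bonded to N6, which carries the formal plus charge. N2, bonded to N6, bears one hydrogen and the formal minus charge. The alkyne is terminal: C5 and C9 are joined by a triple bond, and C9 bears a hydrogen.

Two bonds form in each member. C8-C9 joins the carbon end of the nitrile imine to the terminal alkyne carbon, and N2-C5 joins its nitrogen end to the aryl-bearing alkyne carbon. No bond is drawn as breaking. C8-N6 drops to a double bond, and so does C9-C5.

Each product is a pyrazole, a five-membered ring of C5, N2, N6, C8 and C9. The hydrogens on N2, C8 and C9 remain in place, and the aryl group stands on C5, next to N2.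

At 1.0 kcal/mol or less a gap counts as too close to call; no structure is optimised anew for the other kind of energy: geometries and harmonic frequencies are those of B3LYP-D3(BJ)/def2-SVP; the level and the medium stay the same throughout: B3LYP-D3(BJ)/def2-SVP, in the gas phase; the zero of both barriers is the separated molecules; 298.15 K and 1 atm, ideal gas, are the conditions of the free energies; two freely moving molecules have become one body at the saddle point, which trades translation and rotation for vibration, and the free energy counts this trade where the electronic energy does not.

For the pentafluorophenyl member the barrier in electronic energy is 3.7 kcal/mol, for the 4-(methoxycarbonyl)phenyl member it is 5.0 kcal/mol: the two lie 1.3 kcal/mol apart, and the pentafluorophenyl member has the lower barrier.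

In free energy one finds a barrier of 15.6 kcal/mol for the pentafluorophenyl member and of 16.5 kcal/mol for the 4-(methoxycarbonyl)phenyl member: the two lie 0.9 kcal/mol apart, too close to call.

The pentafluorophenyl member's barrier moves by +11.9 kcal/mol from electronic energy to free energy, the 4-(methoxycarbonyl)phenyl member's by +11.5 kcal/mol; with its sign, as the 4-(methoxycarbonyl)phenyl member's barrier less the pentafluorophenyl member's, the gap reads +1.3 kcal/mol and then +0.9 kcal/mol: a move of 0.4 kcal/mol.

Among 59 counted pairs that 82 reactions of the class form, by size, the median move is 12.1 kcal/mol for a barrier and 0.5 kcal/mol for a gap, and eight gaps of ten move by 0.8 kcal/mol or less; where the gap is called in electronic energy, in 28 pairs, the order holds in free energy in 20, turns in none and is too close to call in 8; the count takes in this pair too.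

As for a further pair of this class, what the gap is in electronic energy serves as the estimate in free energy, and eight of ten stay within 0.8 kcal/mol of that; against a gap's 0.5 kcal/mol, a barrier's own median move is 12.1 kcal/mol: twice as much or more; the 0.8 kcal/mol comes from the spread of the gaps' moves and says nothing of the error of the harmonic treatment.

This pair's gap moves by 0.4 kcal/mol, within the allowance of 0.8 kcal/mol; the pair's order, called in electronic energy, comes too close to call in free energy.

How often such an estimate holds was counted on some computed cases of the class; for further cases it may hold less often.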